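How high is the barrier in `CC[N+:4](=[CH2:1])[O-:8].C[CH:6]=[CH2:3]>>CC[N:4]1[CH2:1][C@@H:6](C)[CH2:3][O:8]1`, and what does its transition state look like?

The forecaster's first thought on seeing these structures was that the two ends of the one molecule would add across the double bond of the other to build a ring of five atoms. The step drawn here, read from left to right, is a 1,3-dipolar cycloaddition of a nitrone to an alkene. Partner A is `[CH2:1]=[N+:4]([O-:8])CC`, which bears C1, N4 and O8, and partner B is `[CH2:3]=[CH:6]C`, which bears C3 and C6.

Let us read the drawing slowly. In partner A, C1 is doubly bonded to N4, N4 bears the ethyl group and the formal plus charge, and O8 bears the formal minus charge. In partner B, C3 is a methylene end doubly bonded to C6, and C6 bears the methyl group. The drawing asks for two new bonds: C1-C6 forms and O8-C3 forms, and the ring closes through N4, C1, C6, C3 and O8. C1-N4 and C6-C3 each drop to a single bond.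

Now the forecaster's reasoning. The forecaster reasoned that the ethyl group on nitrogen would do no more than mildly disturb the dipole. The barrier was expected to be typical of a simple nitrone meeting an unactivated alkene, counted from the complex of the two molecules. The forecaster argued that the oxygen terminus should be the more reactive nucleophile, and that O8-C3 might run somewhat ahead of C1-C6. It reasoned that carbon-carbon bonds should reach further in their overlap. The forecaster concluded that C1-C6 would be slightly shorter than O8-C3 at the transition state. The transition state was expected to be central. It should stand neither early nor late on the path.

We can now open the calculation and take one question at a time. Begin with the course of the path. The path runs in one stage. Let us look at lengths next, one new bond at a time. The optimised structure has C1-C6 measuring 2.15 Å at the transition state. The forecast of 2.18 Å for C1-C6 was 0.03 Å too long, which counts as a hit. At the oxygen end, the computed geometry has O8-C3 measuring 2.15 Å. The forecast of 2.25 Å for O8-C3 was 0.10 Å too long, which counts as a hit. For scale, the closed ring at the other end of the path holds C1-C6 measuring 1.55 Å at the product end of the path and O8-C3 measuring 1.44 Å.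

Lengths alone leave open how much bonding is present, and for that we need another measure. The charges are IAO charges and the bond orders are of Wiberg's kind, in the IAO basis, at B3LYP-D3(BJ)/def2-SVP. The two new bonds stand at a bond order of 0.40 for C1-C6 at the transition state and a bond order of 0.35 for O8-C3. Now the bonds that the partners bring with them. Here we find a bond order of 1.36 for C1-N4, a bond order of 1.53 for C6-C3 and a bond order of 1.22 for N4-O8. Set against the whole path, C1-C6 has made 41% of its change in bond order, while O8-C3 has made 36% of its change in bond order. The two forming bonds have made 39% of their change in bond order on average. The blind forecast that the transition state would be central does not hold: this is an early transition state.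

Let us follow the charge atom by atom, always comparing an atom with itself at the two points. The oxygen end gives O8 with a charge of -0.51 e at the reactant end of the path and O8 with a charge of -0.43 e at the transition state. Across the new carbon-oxygen contact stand C3 with a charge of -0.31 e at the reactant end of the path and C3 with a charge of -0.23 e at the transition state. The nitrone carbon gives C1 with a charge of -0.27 e at the reactant end of the path and C1 with a charge of -0.19 e at the transition state. Its contact on the other molecule gives C6 with a charge of -0.11 e at the reactant end of the path and C6 with a charge of -0.16 e at the transition state. Looking at each partner as a whole, we arrive at a net charge of -0.01 e on partner A at the transition state and a net charge of 0.01 e on partner B at the transition state.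

Energy is the remaining question, and it needs a convention. Here the level is ωB97M-V/def2-TZVP//B3LYP-D3(BJ)/def2-SVP in the gas phase, energies are told in electronic energy and a barrier is measured from the complex of the two partners, save where something else is named. With that fixed, the orbitals give an opening view of the two partners. Partner A has the HOMO of partner A at -6.1 eV at B3LYP-D3(BJ)/def2-SVP and the LUMO of partner A at -0.7 eV at B3LYP-D3(BJ)/def2-SVP. Partner B has the HOMO of partner B at -7.0 eV at B3LYP-D3(BJ)/def2-SVP and the LUMO of partner B at 0.4 eV at B3LYP-D3(BJ)/def2-SVP. The gap from the HOMO of partner B to the LUMO of partner A at B3LYP-D3(BJ)/def2-SVP, 6.3 eV, is smaller than the gap from the HOMO of partner A to the LUMO of partner B at B3LYP-D3(BJ)/def2-SVP, 6.6 eV.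

Next we pull the climb apart into what each partner pays and what their contact returns. The 14.9 kcal/mol of electronic energy to distort partner A, the 8.7 kcal/mol of electronic energy to distort partner B and the electronic interaction energy of -14.3 kcal/mol between them add up to the barrier of 9.3 kcal/mol in electronic energy above the separated molecules at B3LYP-D3(BJ)/def2-SVP in the gas phase. The electronic distortion energy of partner A at B3LYP-D3(BJ)/def2-SVP in the gas phase, 14.9 kcal/mol, is larger than that of partner B, 8.7 kcal/mol. The other starting point gives a barrier that comes to 15.8 kcal/mol above the complex of the two partners, in electronic energy at B3LYP-D3(BJ)/def2-SVP in the gas phase. Keep basis-set superposition in mind: with a double-zeta basis, partners that sit close use each other's basis functions, so the complex and the saddle point both come out a few kcal/mol too low relative to the separated molecules. Now the continuum models, tried on the climb from the separated molecules. Going from the gas phase to the SMD (solvation model based on density) continuum model of acetonitrile at B3LYP-D3(BJ)/def2-SVP, in electronic energy, raises the barrier, counted from the separated molecules, by 1.8 kcal/mol. Going from the gas phase to the SMD (solvation model based on density) continuum model of toluene at B3LYP-D3(BJ)/def2-SVP, in electronic energy, raises the barrier, counted from the separated molecules, by 1.1 kcal/mol. Over the whole step, the calculation gives a -28.7 kcal/mol reaction energy between the minima at the two ends of the path, in electronic energy at ωB97M-V/def2-TZVP//B3LYP-D3(BJ)/def2-SVP in the gas phase.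

Last comes the height you asked about, a barrier that comes to 18.6 kcal/mol above the complex of the two partners, in electronic energy at ωB97M-V/def2-TZVP//B3LYP-D3(BJ)/def2-SVP in the gas phase. The blind forecast of 14.5 kcal/mol for the barrier in electronic energy above the complex of the two partners at ωB97M-V/def2-TZVP//B3LYP-D3(BJ)/def2-SVP in the gas phase was 4.1 kcal/mol too low.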